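`N#CC[C@@H:3]1[CH:4]=[CH:5][CH2:1][O:7][C:6]1=O`

A methylene group bearing the cyano group sits on C3, the ring carbon next to the carbonyl carbon C6, in `N#CC[C@@H:3]1[CH:4]=[CH:5][CH2:1][O:7][C:6]1=O>>N#CC/[CH:3]=[CH:4]/[CH:5]=[CH2:1].O=[C:6]=[O:7]`. The step drawn here, read from left to right, is a retro-hetero-Diels-Alder loss of carbon dioxide from a 3,6-dihydro-2-pyranone to a diene.

What else does the reactant hold? It has a six-membered ring. The ring runs from C3 through C4, C5, C1 and O7 to C6 and back to C3. C6 carries the carbonyl oxygen and is bonded to O7, a cyclic ester. C1 is a methylene carbon between O7 and C5, and C4-C5 is the ring's double bond. C3 also carries one hydrogen and is the stereocentre of the molecule as drawn.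

Which bonds break? C3-C6 and C1-O7 break in the same step, and the ring opens into two molecules.

What do the fragments become? C6 leaves with O7 and the carbonyl oxygen as carbon dioxide, where O7-C6 rises to a double bond. C3, C4, C5 and C1 make up the chain of the diene. C3-C4 rises to a double bond, drawn trans. C5-C1 rises to a double bond, with C1 as the methylene end. C4-C5 drops to a single bond.

Barriers are told in electronic energy, at B3LYP-D3(BJ)/def2-SVP; every structure stays as optimised in the gas phase; a solvent model changes the energy alone; as its zero a barrier has the reactant at its lowest located minimum. From the gas phase to a conductor-like polarizable continuum model of toluene this step's barrier goes from 38.9 kcal/mol to 37.7 kcal/mol, and the shift is -1.2 kcal/mol. With 493 steps of this class counted, the same change of medium shifts the barrier by -1.2 kcal/mol in the median, and by -2.2 kcal/mol to -0.4 kcal/mol in eight of ten; this step, itself counted, lies within that span. When a further step of the class is taken up, its barrier in the gas phase less 1.2 kcal/mol stands for the one in the conductor-like model of toluene; the margin on that is 1.0 kcal/mol, the span's greatest distance from the median; what the margin covers is the shift's spread among the counted steps, not a model's error; with 1.0 kcal/mol of margin on 1.2 kcal/mol, eight cases of ten share the sign of the shift, while its size runs from -2.2 kcal/mol to -0.4 kcal/mol. Put to this step, the rule gives 38.9 kcal/mol less 1.2 kcal/mol, or 37.7 kcal/mol: to the tenth the barrier computed in the conductor-like model of toluene; had nothing been taken off, 1.2 kcal/mol would lie between the two.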